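In `COC(=O)C[N+:6](=[CH2:2])[O-:3].CS(=O)(=O)/[CH:7]=[CH:1]/C>>COC(=O)C[N:6]1[CH2:2][C@@H:7](S(C)(=O)=O)[C@H:1](C)[O:3]1`, two bonds have to be made, C2-C7 and O3-C1. C2-N6 drops to a single bond, and C7-C1 drops to a single bond. Both of those atom pairs stay joined in the product as drawn, and no pair of atoms comes apart. As drawn, from left to right, this step is a 1,3-dipolar cycloaddition of a nitrone to an alkene.

The nitrone `COC(=O)C[N+:6](=[CH2:2])[O-:3]` carries a formal positive charge on N6 and a formal negative charge on O3. C2 is its methylene end, joined to N6 by the double bond, and O3 stands on the same nitrogen, so the two atoms that take up new partners are both bonded to N6. The third substituent on N6 is a methylene group that carries the methyl ester group, and this side chain takes no part in the bond changes as drawn. The alkene `CS(=O)(=O)/[CH:7]=[CH:1]/C` has two different ends: C7 bears the methylsulfonyl group and C1 bears the methyl group, and each also carries one hydrogen. C2 has to reach C7, and O3 has to reach C1. The product `COC(=O)C[N:6]1[CH2:2][C@@H:7](S(C)(=O)=O)[C@H:1](C)[O:3]1` then holds a ring of five atoms, in the sequence N6, C2, C7, C1 and O3, with the formal charges gone. The methylsulfonyl group stays on C7 and the methyl group on C1, both ring carbons now being stereocentres as drawn.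

The path followed here is the exo one, with the methylsulfonyl group as the reference group on the alkene. The path has a single stage. Here the level is B3LYP-D3(BJ)/def2-SVP in the gas phase, energies are told in electronic energy and a barrier is measured from the complex of the two partners, save where something else is named. The bond orders are of Wiberg's kind, in the IAO basis.

Along this path, the atom pairs to watch are C2 with C7 and O3 with C1. 50% into the stretch of the path in which the bonds change, the electronic energy at B3LYP-D3(BJ)/def2-SVP in the gas phase stands at 14.0 kcal/mol above the complex of the two partners; C2-C7 is 2.31 Å long (bond order 0.31), O3-C1 is 2.02 Å long (0.37). Where does the transition state lie? 55% of the stretch of the path in which the bonds change lies before the transition state. How high does the energy stand there? The calculation gives a 14.3 kcal/mol barrier at B3LYP-D3(BJ)/def2-SVP in the gas phase, in electronic energy, above the complex of the two partners. Beside it stands a 16.4 kcal/mol barrier at ωB97M-V/def2-TZVP//B3LYP-D3(BJ)/def2-SVP in the gas phase, in electronic energy, above the complex of the two partners. How far have the bond changes come at this saddle point? Judged by how far the bond changes have come at the transition state, 42% on average (under 40% early, over 60% late), the transition state is central; the per cent of the stretch says where it lies on the way, which is another measure.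

The same two pairs, C2 with C7 and O3 with C1, are the ones to read once more. 98% into the stretch of the path in which the bonds change, the electronic energy at B3LYP-D3(BJ)/def2-SVP in the gas phase stands at 9.7 kcal/mol below the complex of the two partners; C2-C7 is 1.67 Å long (bond order 0.91), O3-C1 is 1.53 Å long (0.87). At 98% of that stretch the path is not yet at its end: the energy there lies 9.1 kcal/mol above the minimum at the product end of the path. The step has a reaction energy of -18.8 kcal/mol at B3LYP-D3(BJ)/def2-SVP in the gas phase, in electronic energy, between the minima at the two ends of the path.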